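The forecaster thought first of a proton hopping inside a charge-separated five-membered ring. The reactant `C[C+:5]1[CH2:7][C:1]([O-:9])=NN1` is drawn with a positive carbon, C5, and a negative oxygen, O9; the product `C[c:5]1[cH:7][c:1]([OH:9])n[nH]1` is drawn without formal charges. Between the two drawings C7-H7 breaks and O9-H7 forms. C7 is bonded to C1, and C1 bears O9, so the reacting atoms C7, H7, O9 and C1 make a ring of four atoms at the saddle point.

The forecaster reasoned that a reactant with separated charges should be very high in energy. It reasoned that the neutral product should lie much lower, so that the step would release a great deal of energy. The forecaster argued that the positive C5 beside C7 should make H7 acidic. It thought that taking H7 away from C7 would create no new charge. The forecaster judged O9 to be a strong base that the ring would keep close to H7. It expected the bent arrangement of carbon, hydrogen and oxygen in the small ring to cost something. The forecaster concluded that acidity and basicity should outweigh that cost, and that the barrier would stay below that of a neutral shift of the same kind. From the large release of energy the forecaster inferred a transition state that should look like the reactant. It expected the bond from carbon to hydrogen to be stretched only in part, and it expected the bond from oxygen to hydrogen to be still long.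

Now the geometry. The calculation gives C7-H7 measuring 1.09 Å in the reactant as the data set optimised it. At the saddle point it gives lengths of 1.37 Å for C7-H7 and 1.42 Å for O9-H7 at the transition state. In the hydroxyl group that results, it gives O9-H7 measuring 0.96 Å in the product as the data set optimised it. The motion at the saddle point has a single imaginary frequency of 2126i cm-1.

Distances alone do not say what is left of a bond. For that, the charges are IAO charges and the bond orders are of Wiberg's kind, in the IAO basis, at B3LYP-D3(BJ)/def2-SVP on the data set's geometries. The calculation gives a bond order of 0.40 for C7-H7 at the transition state and a bond order of 0.28 for O9-H7. On each bond's share of its change: C7-H7 stands at 58% of its change in bond order, and O9-H7 stands at 32% of its change in bond order. For the pair, the two forming and breaking bonds have made 45% of their change in bond order on average. The ring skeleton shows a bond order of 1.29 for C1-O9, a bond order of 1.24 for C5-C7 and a bond order of 1.01 for C7-C1.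

The charges tell what kind of hydrogen is being handed over. For H7 the calculation gives a charge of 0.17 e on H7 in the reactant as the data set optimised it and a charge of 0.35 e on H7 at the transition state. For O9 it gives a charge of -0.47 e on O9 in the reactant as the data set optimised it and a charge of -0.56 e on O9 at the transition state. For C7 it gives a charge of -0.34 e on C7 in the reactant as the data set optimised it and a charge of -0.43 e on C7 at the transition state.

What remains is the question of how high the saddle point stands. For the energies, the level is ωB97X-D3/def2-TZVP in the gas phase and the energies are given in enthalpy, unless something else is named; a barrier is counted from the reactant as the data set optimised it. The data set of Grambow, Pattanaik and Green gives the geometries and the energies at ωB97X-D3/def2-TZVP; ours, on these geometries, are the bond orders, the charges and any energy named at B3LYP-D3(BJ)/def2-SVP; for the saddle point the set checked that the motion of the imaginary mode fits the bonds that change, and it reports no path followed down from it. The data set lists this step in the opposite direction: the side told here as the reactant is the one that it lists as the product, and the barrier told here is counted from the data set's own energies of the saddle point and of that side. The calculation gives a barrier in enthalpy at ωB97X-D3/def2-TZVP in the gas phase (above the reactant as the data set optimised it) that comes to 51.8 kcal/mol. For the step as a whole it gives a -22.5 kcal/mol reaction energy in enthalpy at ωB97X-D3/def2-TZVP in the gas phase (between the two sides as the data set optimised them). For the way back it gives a 74.3 kcal/mol reverse barrier in enthalpy at ωB97X-D3/def2-TZVP in the gas phase (above the product as the data set optimised it).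

That leaves the four items of the forecast, one by one. On the bond that breaks: the blind forecast of 1.30 Å for C7-H7 at the transition state came out 0.07 Å too short, which counts as a hit. On the bond that forms: the forecast of 1.35 Å for O9-H7 came out 0.07 Å too short, which counts as a hit. On the look of the saddle point: the blind forecast that the transition state would be early does not hold: this is a central transition state. On the barrier: the blind forecast of 14.0 kcal/mol for the barrier in enthalpy at ωB97X-D3/def2-TZVP in the gas phase (above the reactant as the data set optimised it) came out 37.8 kcal/mol too low.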